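`O=[C:6](C[CH:9]=[O:1])[CH:2](O)[OH:5]`

Bonds to account for: C6-C9 forms, O1-H5 forms, C2-C6 breaks and O5-H5 breaks, in `O=[C:6](C[CH:9]=[O:1])[CH:2](O)[OH:5]>>O[CH:2]=[O:5].O=[C:6]1C[CH:9]1[OH:1]`. In this step, as in every member of its class, a carbon-carbon bond forms, a hydrogen-oxygen bond forms, a carbon-carbon bond breaks, a hydrogen-oxygen bond breaks, a carbon-oxygen single bond becomes a double bond and a carbon-oxygen double bond becomes a single bond; the members are steps that start from one molecule, all from two public data sets and recomputed here. The class takes in which changing bonds share an atom and leaves out all else in a structure; in size the members go up to 10 non-hydrogen atoms.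

The starting molecule is one open chain of four carbons. C2 stands at one end and bears a hydrogen and two hydroxyl groups, one of them O5-H5, the other unlabelled. C2 is bonded to C6, a ketone carbon with its own unlabelled oxygen. C6 is joined through an unlabelled methylene group to C9, the aldehyde carbon, whose carbonyl oxygen is O1.

C2-C6 breaks, and the chain parts between the diol carbon and the ketone carbon. O5-H5 breaks and O1-H5 forms, which puts H5 on O1. C9-O1 drops to a single bond, and C2-O5 rises to a double bond. C6-C9 forms across the methylene group. At the saddle point the reacting atoms form a ring of six atoms: C2, O5, H5, O1, C9 and C6.

The products are two molecules. C2 now belongs to formic acid, with O5 as its carbonyl oxygen. C6, C9 and the methylene carbon make up a new three-membered ring, a cyclopropanone whose C9 bears the hydroxyl group from O1 and the former H5.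

One level throughout, B3LYP-D3(BJ)/def2-SVP, gas phase, geometries and harmonic frequencies included; in this class one molecule passes through the saddle point; each barrier is taken from the minimum at the reactant end of the path. The zero-point energy is the vibrational energy left at absolute zero; the saddle point's share less the starting point's is added to the electronic barrier. In electronic energy the barrier is 63.7 kcal/mol, with zero-point energy 59.2 kcal/mol: this step's correction comes to -4.5 kcal/mol. The class is counted over 162 steps: their median correction is -3.3 kcal/mol, and four in five of them fall between -4.6 kcal/mol and -2.2 kcal/mol; the step told here lies inside that range. An estimate for a further step of the class: its electronic barrier with 3.3 kcal/mol taken off, give or take 1.3 kcal/mol; at least four counted steps in five bear that out. Tried on this step: 63.7 kcal/mol with 3.3 kcal/mol taken off comes to 60.4 kcal/mol; the calculation gives 59.2 kcal/mol: 1.2 kcal/mol off, inside the margin.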